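We start from `C[C:2](C)=[N:6]C[C:12](O)=[O:1]`, the starting molecule of the first reaction, and from `[H]/[N:4]=[CH:9]/N(N)C(=O)N[CH:5]=O`, the starting molecule of the second reaction. Let us read the acid along its chain. Two methyl groups sit on C2, and C2 carries a double bond to N6. N6 carries a methylene group, and that methylene group leads to the acid carbon C12. C12 holds a hydroxyl group and a double bond to O1. We have a carboxylic acid and an imine in the same chain, and the hydrogens sit on the methyl groups, the methylene group and the hydroxyl group. Every labelled atom here is an end of one of those two double bonds.

Now the other molecule, read from its labelled end. N4 bears a hydrogen and carries a double bond to C9, and C9 bears a hydrogen of its own. C9 is bonded to a nitrogen that carries an amino group and a carbonyl group. That carbonyl carbon stands between two nitrogens, and its second nitrogen bears a hydrogen and leads on to C5. C5 is a formyl carbon, with its oxygen and its hydrogen H5. The labels pick out the two ends of the carbon-nitrogen double bond and the formyl carbon.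

The first reaction ends at `C[C:2]1(C)[O:1][C:12]2(O)C[N:6]21`. Let us go through the bonds at the four named atoms. C12-N6 forms. C2-O1 forms. C12-O1 drops to a single bond, and C2-N6 drops to a single bond. O1 now bridges C12 and C2, and N6 is bonded to C2, C12 and the methylene carbon. What stands at the end is a pair of rings: C2, O1, C12 and N6 make a four-membered ring, and C12, N6 and the methylene carbon make a three-membered ring. The bond from C12 to N6 belongs to both rings. The hydroxyl group stays on C12, the methyl groups stay on C2, and every hydrogen stays on the atom that held it at the start.

The second reaction ends at `NN1C(=O)N[C:5](=O)[NH:4][CH2:9]1`. Here C9-H5 forms, N4-C5 forms, and C5-H5 breaks. C9-N4 drops to a single bond. H5 has moved from C5 to C9, and C9 now carries two hydrogens. N4 keeps its hydrogen and now stands between C9 and C5. C5 keeps its oxygen, and its carbonyl group now lies between two nitrogens. The open chain has become a ring of six atoms: the nitrogen with the amino group, the carbonyl carbon next to it, the nitrogen beyond that, C5, N4 and C9. The amino group stays outside the ring.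

What do the two drawings share? Each starts from an open chain with a carbon-nitrogen double bond, and each ends with that bond single and a ring in place. In the first reaction a carbonyl double bond goes as well, while the second reaction ends with two carbonyl groups in its ring. The first reaction closes two rings and the second closes one. In each, the reacting atoms form a ring of four atoms at the transition state. With both drawings in view, in the second reaction a hydrogen is among the atoms whose bonds form or break, in the first reaction none is; both start from one molecule and end as one; the two are paired because their electronic barriers lie within 5.0 kcal/mol, their heavy atoms within three, they share no molecule and are not of one class.

Back on the board, the methylene group between N6 and C12 keeps its two hydrogens from start to end. The level is ωB97M-V/def2-TZVP on geometries from B3LYP-D3(BJ)/def2-SVP in the gas phase throughout; each barrier is counted from the minimum at the reactant end of the path. A frequency calculation at B3LYP-D3(BJ)/def2-SVP gives the zero-point and thermal terms; the temperature is 298.15 K. From electronic energy to free energy, the first reaction's barrier in kcal/mol reads 60.3 (electronic energy), 59.7 (zero-point energy added), 58.8 (enthalpy), 61.7 (free energy, harmonic, 1 atm), 61.1 (free energy, low modes after Grimme, 1 M). The second reaction's barrier in kcal/mol: electronic energy 61.5; with zero-point energy 59.0; enthalpy 58.1; free energy (harmonic, 1 atm) 60.3; free energy (low modes after Grimme, 1 M) 60.0. A move of the standard state from 1 atm to 1 M changes neither free-energy barrier: one species goes in and one saddle point comes out in each reaction. The low modes' treatment after Grimme moves the first reaction's barrier by about -0.6 and the second's by about -0.2 kcal/mol in the last step, apart from the standard state. The second reaction's barrier is the higher by 1.2 kcal/mol in electronic energy and the lower by 1.1 kcal/mol in free energy (low modes after Grimme, 1 M): the two have changed places. Zero-point energy changes the first reaction's barrier less the second's by +1.9, the step to enthalpy by 0.0, the step to free energy by +0.7 and the last step by -0.3 kcal/mol; a plus raises the first reaction's barrier against the second's. Of the four steps zero-point energy moves the gap most; in 74 of every 100 pairs of this kind (a hydrogen at the changing bonds in one reaction alone; both from one molecule to one) chosen as this one is, computed alike, in which one step leads at all, the same step leads. Zero-point energy shifts the second reaction's barrier by -2.5 and the first reaction's by -0.6 kcal/mol; the lower of the two steps is the second reaction's.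

In the second reaction as drawn, C5-H5 breaks at the formyl end of the open chain, where C5 carries its carbonyl oxygen. As drawn, the first reaction starts with nine bonds to hydrogen, the second with six. Above 2,500 cm-1 the first reaction has nine modes in the reactant and nine at the saddle point, the second six and five; in both the first count equals the number of bonds to hydrogen atoms; C5-H5, the one bond to hydrogen that breaks in the second reaction, stands beside one such mode that is missing at its saddle point; the first reaction has no bond to hydrogen that breaks and keeps every such mode. The modes above 2,500 cm-1 move the first reaction's barrier by 0.0 and the second's by -4.1 kcal/mol: the second reaction's part is the lower; all other modes together move the first's by -0.6 and the second's by +1.6 kcal/mol. In this pair, as in 79 of 100 of its kind, the lower zero-point step is that of the reaction with a hydrogen among the atoms whose bonds form or break; here every pair of the kind is counted, whichever step leads, and only the two zero-point steps are compared. The modes above 2,500 cm-1 are the stretches of the bonds to hydrogen; in the second reaction the hydrogen whose bond breaks has no such stretch at the saddle point, and that stretch's zero-point energy comes off the barrier; all other modes together close again 2.2 kcal/mol of the gap of 4.1 kcal/mol that the modes above 2,500 cm-1 put between the two zero-point steps.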